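Two carbons carry the change in `CC(C[CH:9](C)C)[C:8](N)=[O:6]>>CC1C[C:9](C)(C)[C:8]1(N)[OH:6]`: C8 is the carbonyl carbon of a primary amide, with an amino group on it and a double bond to O6, and C9 is a tertiary carbon at the other end of the chain, with two methyl groups and the hydrogen H9 on it. Its class: steps of two public data sets, computed anew, in which bonds between the same elements form, break and change their order in the same pattern. Beside C8 stands a carbon that bears a methyl group and one hydrogen, and a methylene group links that carbon to C9. Two carbons therefore lie between C8 and C9 along the chain. The reactant is a single open-chain molecule with no formal charge, no partner is drawn, and no stereochemistry is drawn either. Reactant and product are isomers: nothing is lost and nothing is added. In this one step, C9-H9 breaks and H9 passes to O6, where O6-H9 forms. C9-C8 forms in the same step, and C8-O6 drops to a single bond. That makes two bonds formed and one broken, with a fourth bond changing its order. At the saddle point, C9, H9, O6 and C8 make up a ring of four atoms. The product `CC1C[C:9](C)(C)[C:8]1(N)[OH:6]` is a cyclobutane, with a new ring of four carbons. In it, C8 bears a hydroxyl group beside the amino group it had from the start, and C9 bears its two methyl groups and no hydrogen.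
Gas phase, electronic energies, barriers from the minimum at the reactant end of the path; the geometries come from B3LYP-D3(BJ)/def2-SVP. 87.9 kcal/mol at B3LYP/def2-SVP, 87.1 kcal/mol at B3LYP-D3(BJ)/def2-SVP: this step's barrier moves by -0.8 kcal/mol between the two. Eight of ten of the 95 steps of its class computed alike show a move between -1.4 kcal/mol and 0.0 kcal/mol, with a median of -0.5 kcal/mol: this step lies inside that span. Between B3LYP/def2-SVP and B3LYP-D3(BJ)/def2-SVP the class's median move is small, -0.5 kcal/mol: on a next step of this class computed alike it is the allowance that counts: 0.9 kcal/mol around the barrier at B3LYP/def2-SVP with the median added, as in eight of ten or more of these steps. For this step the sum is 87.4 kcal/mol and the barrier at B3LYP-D3(BJ)/def2-SVP 87.1 kcal/mol: 0.3 kcal/mol apart, within the allowance; taken as it is, the barrier at B3LYP/def2-SVP misses that at B3LYP-D3(BJ)/def2-SVP by 0.8 kcal/mol; this step is itself among the 95 steps counted.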